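`C/[N:3]=[N+:1](\C)[N-:6]C(=O)C(F)(F)F.C=CC[CH:2]=[CH2:9]>>C=CC[C@H:2]1[N:6](C(=O)C(F)(F)F)[N:1](C)[N:3](C)[CH2:9]1`

`C/[N:3]=[N+:1](\C)[N-:6]C(=O)C(F)(F)F.C1CC1[CH:2]=[CH2:9]>>C[N:3]1[N:1](C)[N:6](C(=O)C(F)(F)F)[C@H:2](C2CC2)[CH2:9]1`

The pair shown is made of two reactions of a single class: from left to right as drawn, a 1,3-dipolar cycloaddition of an azimine to an alkene each time.

Both reactions start from the same azimine, a chain of three nitrogens: N3, N1 and N6. N3 carries a methyl group and is drawn double-bonded to N1; N1 carries a methyl group and the formal positive charge; N6 carries the formal negative charge and a trifluoroacetyl group. Its partner on the left-hand side is in each case an alkene with a methylene end, C9, double-bonded to C2, and C2 bears one hydrogen and the varied group. On the right-hand side of each reaction stands a single molecule holding a saturated five-membered ring of C2, N6, N1, N3 and C9, with no formal charges. That ring has two bonds that the left-hand side lacks: N3-C9 forms and N6-C2 forms. Of the drawn double bonds, N3-N1 drops to a single bond and C9-C2 drops to a single bond; no link between two atoms is lost outright. The one group changed is the substituent on C2: an allyl group in the allyl member, a cyclopropyl group in the cyclopropyl member. On both sides it sits directly on C2, an atom whose bonds change, and on the right-hand side C2 is the ring carbon joined to N6 and C9. In the allyl member a methylene carbon stands next to C2, and the group's own double bond lies further off; in the cyclopropyl member a carbon of the three-membered ring stands next to C2.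

At neither level is a structure relaxed again: reactants and products stand as optimised at B3LYP-D3(BJ)/def2-SVP; the four reaction energies are electronic energies, computed for the gas phase; two reaction energies within 1.0 kcal/mol of each other are too close to call; otherwise the more negative one is named as the lower; either member's reaction energy is a difference between the separate, relaxed molecules of the two sides: right-hand side less left-hand side.

At B3LYP-D3(BJ)/def2-SVP the allyl member shows a reaction energy of -44.7 kcal/mol, the cyclopropyl member one of -45.8 kcal/mol; the cyclopropyl member's reaction energy is the lower of the two, by 1.1 kcal/mol.

The reaction energies at ωB97M-V/def2-TZVP are -45.7 kcal/mol (the allyl member) and -46.4 kcal/mol (the cyclopropyl member): too close to call, the difference being 0.7 kcal/mol.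

Subtracting the allyl member's reaction energy from the cyclopropyl member's gives the energy of a formal exchange: the cyclopropyl member's reaction forwards, the allyl member's backwards.

The allyl member's reaction energy shifts by -1.0 kcal/mol between B3LYP-D3(BJ)/def2-SVP and ωB97M-V/def2-TZVP; the cyclopropyl member's shifts by -0.6 kcal/mol; the difference between the two changes by 0.4 kcal/mol, from -1.1 kcal/mol to -0.7 kcal/mol.

From 214 reactions of this class 289 pairs were formed and counted: a reaction energy shifts by 1.4 kcal/mol in the median, a difference by 0.8 kcal/mol (sizes only); eight in ten differences change by 1.4 kcal/mol at most; for the 224 pairs that can be ranked at B3LYP-D3(BJ)/def2-SVP, the ranking at ωB97M-V/def2-TZVP is the same in 203, reversed in none and too close to call in 21; this pair is part of that count.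

For a pair of the class that was not counted, take the difference as it stands at B3LYP-D3(BJ)/def2-SVP and use that value at ωB97M-V/def2-TZVP: eight pairs out of ten stay within 1.4 kcal/mol; the lower member stays the lower in 203 of 224 pairs that can be ranked; the 0.8 kcal/mol of a difference compares with 1.4 kcal/mol for a reaction energy on its own: larger, though not double; whether either level is right in itself, these counts do not say.

This pair: a change of 0.4 kcal/mol in the difference, within the 1.4 kcal/mol that covers eight pairs in ten; the cyclopropyl member lies lower at B3LYP-D3(BJ)/def2-SVP, while at ωB97M-V/def2-TZVP no lower member can be named.

How often such an estimate holds was counted on some computed cases of the class; for further cases it may hold less often.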